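`C[C:8]#[N+:3][CH2-:2].COC(OC)/[CH:1]=[CH:4]/C`

Notes to self on this step. Start at the reactant end: two separate molecules, with C8 and C4 in different partners, and C2 and C1 likewise. The reaction as drawn: `C[C:8]#[N+:3][CH2-:2].COC(OC)/[CH:1]=[CH:4]/C>>COC(OC)[C@@H:1]1[CH2:2][N:3]=[C:8](C)[C@H:4]1C`. As drawn, from left to right, this step is a 1,3-dipolar cycloaddition of a nitrile ylide to an alkene.

Left partner. C2 is a methylene end with a formal negative charge, and it is bonded to N3, which has a formal positive charge. N3 is triple-bonded to C8, and C8 carries a methyl group. Right partner. C1 and C4 share a double bond and each has one hydrogen; C1 carries the dimethoxymethyl group and C4 carries a methyl group.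

Now across the arrow. Two bonds form, C8-C4 and C2-C1. C4-C1 drops to a single bond. The product is drawn with a five-membered ring. Going round it: C1, C2, N3, C8, C4, and back to C1. C2, N3 and C8 come from the left partner, C1 and C4 from the right. N3 and C8 share a double bond in the ring as drawn. The dimethoxymethyl group stays on C1, and the methyl groups stay on C4 and C8.

Conventions for these notes. Unless something else is named, an energy here is an electronic energy at B3LYP-D3(BJ)/def2-SVP in the gas phase and a barrier is counted from the complex of the two partners. Bond orders are Wiberg bond orders in the IAO basis and charges are IAO charges.

Look at C8-C4 and C2-C1. Once 2% of the stretch of the path in which the bonds change lies behind, the electronic energy at B3LYP-D3(BJ)/def2-SVP in the gas phase has come to 6.2 kcal/mol above the complex of the two partners; C8-C4 measures 2.76 Å (bond order 0.06), C2-C1 measures 2.99 Å (0.05).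

The next thing to pin down is the saddle point on the way to C8-C4 and C2-C1. Where does the transition state lie? The transition state comes at 40% of the stretch of the path in which the bonds change. How high is it? The calculation gives a 10.2 kcal/mol barrier in electronic energy above the complex of the two partners at B3LYP-D3(BJ)/def2-SVP in the gas phase, and beside it stands an 11.3 kcal/mol barrier in electronic energy above the complex of the two partners at ωB97M-V/def2-TZVP//B3LYP-D3(BJ)/def2-SVP in the gas phase. How far have the two forming bonds come at that transition state? Early or late is judged here by the bond orders: on average the two forming bonds have come 23% of their way at the transition state (early under 40%, late over 60%), which makes it early; the place on the way, in per cent of the stretch, is a second measure. Which of the two has come further there? C8-C4 and C2-C1 are about equally far along at the transition state. And along the whole stretch, do C8-C4 and C2-C1 change together or one after the other? Along the path C8-C4 and C2-C1 change together. The path runs in one stage.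

Now C8 and C4 again, with C2 and C1. Once 50% of the stretch of the path in which the bonds change lies behind, the electronic energy at B3LYP-D3(BJ)/def2-SVP in the gas phase has come to 8.8 kcal/mol above the complex of the two partners; C8-C4 measures 2.29 Å (bond order 0.36), C2-C1 measures 2.40 Å (0.35).

From the point at 50% of that stretch the energy has 76.1 kcal/mol yet to fall to the minimum at the product end of the path. The whole step has a -67.3 kcal/mol reaction energy in electronic energy between the minima at the two ends of the path at B3LYP-D3(BJ)/def2-SVP in the gas phase. On the same geometries the more reliable ωB97M-V/def2-TZVP gives this step a reaction energy of -75.7 kcal/mol.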